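The starting material `O=C1CNC1` is a four-membered ring. With its labels it is written `[O:1]=[C:6]1[CH2:8][NH:4][CH2:9]1`. The carbonyl carbon C6 carries the oxygen O1 outside the ring and is joined inside the ring to two methylene carbons, C8 and C9. Both methylenes are bonded to the same nitrogen N4, which bears one hydrogen. As drawn, the two sides of the ring look alike: each is a methylene between the carbonyl carbon and the nitrogen.

The products are `[C-:6]#[O+:1]`, which takes away C6 and O1, and the three-atom fragment `[CH2+:9][NH:4][CH2-:8]`, drawn with a plus charge on C9 and a minus charge on C8. To get there, C6-C8 breaks and C6-C9 breaks. The nitrogen keeps both of its methylene neighbours. The four ring atoms are the reacting atoms at the transition state.

What would one expect from these drawings alone? The forecaster reasoned that the ring would not give up its carbonyl group easily and that the charge-separated fragment would offer small reward, so it expected a costly step. The forecaster argued that the unequal charges drawn on the product should make the two breaking bonds behave unequally. It reasoned that the nitrogen lone pair would push toward C9 and support a growing positive charge there, so that C6-C9 should go before C6-C8. The forecaster pictured a path in two stages over a single saddle, in which ring opening would come at the top and release of the small molecule would come on the far side. The forecaster thought that the transition state should be late, since it expected the products to lie high above the ring.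

Now the path itself, from the ring end onward. Two conventions are needed: the level is B3LYP-D3(BJ)/def2-SVP in the gas phase and the energies are given in electronic energy, unless something else is named; a barrier is counted from the minimum at the reactant end of the path. Also, bond orders are Wiberg bond orders in the IAO basis and charges are IAO charges.

The place to look at the start is the pair of bonds from the carbonyl carbon to its two methylene neighbours. The calculation finds that 1% into the stretch of the path in which the bonds change, the electronic energy at B3LYP-D3(BJ)/def2-SVP in the gas phase stands at 8.7 kcal/mol above the minimum at the reactant end of the path; C6-C8 is 1.63 Å long (bond order 0.90), C6-C9 is 1.63 Å long (0.90).

Next, look at the same two bonds at the top of the profile, side by side. The calculation finds that 51% into that stretch the energy stands at 37.5 kcal/mol; C6-C8 is 2.14 Å long (bond order 0.42), C6-C9 is 2.14 Å long (0.42). As for the location of the saddle, the transition state lies at 51% of the stretch of the path in which the bonds change.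

How do the two bonds stand against each other there? By the calculation, at the transition state, C6-C8 and C6-C9 are about equally far along. On the sequence: the blind forecast that C6-C9 would change before C6-C8 along the path does not hold: along the path C6-C8 and C6-C9 change together. On the number of stages: the forecast that the path would run in two stages does not hold: the path runs in one stage. On the position of the saddle: the forecast that the transition state would be late does not hold: judged by how far the bond changes have come, the transition state is central.

What does the step cost? The calculation gives a 37.5 kcal/mol barrier in electronic energy above the minimum at the reactant end of the path at B3LYP-D3(BJ)/def2-SVP in the gas phase. On the same geometries, the second method gives a 42.0 kcal/mol barrier in electronic energy above the minimum at the reactant end of the path at ωB97M-V/def2-TZVP//B3LYP-D3(BJ)/def2-SVP in the gas phase. On the height, the blind forecast of 55.0 kcal/mol for the barrier in electronic energy above the minimum at the reactant end of the path at B3LYP-D3(BJ)/def2-SVP in the gas phase came out 17.5 kcal/mol too high.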